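`c1cc([C@H:6]2[CH:4]=[CH:10][CH2:5][CH:11]=[CH:2]2)co1>>c1cc(-[c:6]2[cH:4][cH:10][cH:5][cH:11][cH:2]2)co1.[H][H]`

`c1cc([C@@H:6]2[CH:4]=[CH:10][CH2:5][CH:11]=[CH:2]2)ccn1>>c1cc(-[c:6]2[cH:4][cH:10][cH:5][cH:11][cH:2]2)ccn1.[H][H]`

The two reactions drawn here belong to one class: read from left to right, each is a loss of dihydrogen from a cyclohexa-1,4-diene to an arene.

Both reactions share the same reacting core: a six-membered carbon ring with two saturated ring atoms, C6 and C5, separated by two ring atoms on each side. C6 carries H6, and C5 carries H5. C6 is joined to C4 and C2, C5 is joined to C10 and C11, and the ring double bonds of the reactant are C4-C10 and C11-C2. In the 3-furyl member and the 4-pyridyl member alike, H6-C6 breaks, C5-H5 breaks and H6-H5 forms. Within the ring, C6-C4, C6-C2, C10-C5 and C5-C11 gain double-bond character. The one group that changes sits directly on C6, an atom that gives up its bond to H6. In the 3-furyl member it is a five-membered ring with one oxygen, attached through a carbon one atom removed from that oxygen. In the 4-pyridyl member it is a six-membered ring with one nitrogen, attached through the carbon opposite that nitrogen. Each member gives dihydrogen, made of H6 and H5, and an arene: a benzene ring that carries the group on C6.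

All barriers here are electronic energies in the gas phase; both levels use one set of geometries, optimised at B3LYP-D3(BJ)/def2-SVP; gaps of 1.0 kcal/mol or less are left uncalled; for either member a barrier is the height above the reactant at its lowest located minimum.

The 3-furyl member's barrier stands at 44.2 kcal/mol and the 4-pyridyl member's at 45.3 kcal/mol at B3LYP-D3(BJ)/def2-SVP; between the two lies a gap of 1.1 kcal/mol, the 3-furyl member being the lower.

At B3LYP-D3(BJ)/def2-TZVP the calculation gives 44.7 kcal/mol for the 3-furyl member and 45.6 kcal/mol for the 4-pyridyl member, a gap of 0.9 kcal/mol: too close to call.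

The 3-furyl member's barrier moves by +0.5 kcal/mol from B3LYP-D3(BJ)/def2-SVP to B3LYP-D3(BJ)/def2-TZVP, the 4-pyridyl member's by +0.3 kcal/mol: the gap (the 4-pyridyl member's barrier less the 3-furyl member's) goes from +1.1 kcal/mol to +0.9 kcal/mol and so moves by 0.2 kcal/mol.

For the 107 pairs counted in this class, which 71 reactions make up, a gap moves by 0.1 kcal/mol in the median where a barrier moves by 0.4 kcal/mol (sizes alone), and by 0.4 kcal/mol or less in eight pairs of ten; 45 of the pairs have a gap that is called at B3LYP-D3(BJ)/def2-SVP: at B3LYP-D3(BJ)/def2-TZVP the order is kept in 41 of these, turned round in none and too close to call in 4; this pair is one of those counted.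

Should a further pair of this class come up, the gap at B3LYP-D3(BJ)/def2-TZVP is usually found within 0.4 kcal/mol of the gap at B3LYP-D3(BJ)/def2-SVP; a single barrier is another matter: its median move, 0.4 kcal/mol, is at least twice the gap's, 0.1 kcal/mol; what is counted is what the change of level does to a pair's gap, not the error of either level.

With 0.2 kcal/mol, the move of this pair's gap lies within the allowance of 0.4 kcal/mol; and the order that is called at B3LYP-D3(BJ)/def2-SVP cannot be called at B3LYP-D3(BJ)/def2-TZVP.

How often such an estimate holds was counted on some computed cases of the class; for further cases it may hold less often.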